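Student: In `C/[C:9](=[CH:5]\N)[CH:6](N)[CH:1]=O>>C/[C:9]([CH:5](N)[CH:1]=O)=[CH:6]/N`, how high is the barrier for the formyl carbon to move across, and what does the transition state look like?

Tutor: Let me begin where a forecaster began who saw only the drawn structures. The forecaster reasoned that reactant and product are the same constitution with the roles of C5 and C6 exchanged. It reasoned that each of these two carbons carries an amino group and that the formyl group simply changes its seat. The step was therefore expected to be close to thermoneutral. From that the forecaster inferred that the saddle point should sit midway along the path, with C1 bridging C5 and C6 in a roughly symmetric arrangement. The two partial bonds to C1 were expected to be almost equal in length, and both were expected to be stretched beyond a normal single bond while staying within bonding reach.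

On the height of the climb the forecaster argued in two moves. It thought that a shift of a carbon group across an allyl unit in a single event should be electronically unfavourable. It then reasoned that the two amino groups would push electrons into the allyl part, that the formyl group would accept them, and that a partly charge-separated transition state would thereby be stabilised. The methyl group on C9 was expected to add only mild donation. The forecaster concluded that the barrier should come out below what it would assign to a bare hydrocarbon shift.

Now read the structures yourself before any number. The reactant is `C/[C:9](=[CH:5]\N)[CH:6](N)[CH:1]=O` and the product is `C/[C:9]([CH:5](N)[CH:1]=O)=[CH:6]/N`. C1 is the aldehyde carbon. C6-C1 breaks and C1-C5 forms. C9, which bears the methyl group, lies between C5 and C6. In the drawings C9-C5 drops to a single bond, and C6-C9 rises to a double bond. The reacting atoms C1, C5, C9 and C6 form a ring of four atoms at the transition state.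

What does the path look like in the calculation? Here the path runs in one stage, and the saddle point has a single imaginary frequency of 830i cm-1. Start with the geometry around C1. In the optimised reactant one finds C6-C1 at 1.52 Å at the reactant end of the path. At the saddle point the same contact appears as C6-C1 at 2.03 Å at the transition state. The forecast of 2.15 Å for C6-C1 was 0.12 Å too long, which counts as a hit. On the other side of C1, the optimised saddle point has C1-C5 at 2.05 Å. The forecast of 2.15 Å for C1-C5 was 0.10 Å too long, which counts as a hit. Once the migration is over, the structure shows C1-C5 at 1.52 Å at the product end of the path.

Lengths say where the atoms are; bond orders say how much bonding is left or gained. A word on definitions: the bond orders are of Wiberg's kind, in the IAO basis and the charges are IAO charges, at B3LYP-D3(BJ)/def2-SVP. The two contacts of C1 appear as C6-C1 with a bond order of 0.45 at the transition state and C1-C5 with a bond order of 0.42. The allyl backbone shows C6-C9 with a bond order of 1.17 and C9-C5 with a bond order of 1.23. Expressed as progress, C6-C1 stands at 55% of its change in bond order, and C1-C5 stands at 43% of its change in bond order. For the pair, on average the two forming and breaking bonds stand at 49% of their change in bond order. That brings us to the place of the saddle point on the path. The blind forecast that the transition state would be central holds: the transition state is central.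

Your question about the height remains. The convention for the energies comes first: the level is ωB97M-V/def2-TZVP//B3LYP-D3(BJ)/def2-SVP in the gas phase and the energies are given in electronic energy, unless something else is named; a barrier is counted from the minimum at the reactant end of the path. Between the two end points the calculation finds a reaction energy in electronic energy between the minima at the two ends of the path at ωB97M-V/def2-TZVP//B3LYP-D3(BJ)/def2-SVP in the gas phase that comes to 0.1 kcal/mol. The climb itself comes out as a 60.4 kcal/mol barrier in electronic energy above the minimum at the reactant end of the path at ωB97M-V/def2-TZVP//B3LYP-D3(BJ)/def2-SVP in the gas phase. As for that number, the blind forecast of 38.0 kcal/mol for the barrier in electronic energy above the minimum at the reactant end of the path at ωB97M-V/def2-TZVP//B3LYP-D3(BJ)/def2-SVP in the gas phase was 22.4 kcal/mol too low.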